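Every bond in this molecule survives the step, from the benzimidazole at one end to the thiophene amide at the other: `c1ccc(cc1-c1n(C)c2ccccc2n1)N1CCc2s[c:5]([C:7](=[O:1])[N:4]([CH3:2])[CH3:3])[cH:6]c2C1`. Look at C7: it carries O1, sits on the thiophene carbon C5, and holds N4, which bears the methyl groups C2 and C3. The motion is a turn about the carbon-nitrogen bond in a tertiary amide. Who trades places? The side of O1 is held by C3 in the form it leaves and by C2 in the form it reaches. The drawing makes C3 and C2 equivalent: the two ends differ only in how the rest is folded. The origin of energies and geometries is the neural network potential OrbMol v2.

The forecaster, with only the drawing and the motion to go on, saw that swapping identical methyl groups gave two equivalent minima and a nearly symmetric profile, with the barrier set by the loss of overlap between the nitrogen lone pair and the carbonyl. At the top, it reasoned, N4 would pyramidalise and its lone pair would lie in the carbonyl plane, stretching the axis, and the cheaper saddle would point that lone pair away from O1 and the oxygen lone pairs. The electron-rich thiophene would donate into the carbonyl and compete with nitrogen, trimming the barrier relative to a simple aliphatic amide. The wide exterior angle of the thiophene would ease the contact between a methyl and the ring atoms, leaving the ground state somewhat twisted, though less than a benzamide, and at the saddle the carbonyl could turn fully coplanar with the ring and win back part of the cost. The distant benzimidazole and the saturated ring nitrogen would hardly matter, and with nothing around the molecule to stabilise the polar ground state, the forecast settled on a moderate barrier.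

The potential was built to copy ωB97M-V/def2-TZVPD. Take the axis first. C7-N4 stands at 1.44 Å in the transition state, against 1.36 Å in the form it leaves and 1.36 Å in the form it reaches. The guess of 1.45 Å for the axis at the transition state turned out 0.01 Å too long. In the form it leaves the torsion O1-C7-N4-C3 is about 5°, at the transition state 61°, in the form it reaches about 155°. The dihedral angle O1-C7-N4-C2 is about -155° in the form it leaves, -61° at the saddle point and about -5° in the form it reaches. Where do the methyl groups go? At the saddle point C3 and C2 straddle the carbonyl plane and lean toward O1. How does N4 respond? The total of the bond angles around N4 moves from 357° through about 330° in the transition structure to 357°. C7-O1 is 1.22 Å in the form it leaves, 1.21 Å in the transition structure and 1.22 Å in the form it reaches. Does anything else turn? C7-C5 turns as well on the way. At the saddle point the tilt about C7-C5, counted from flat, comes to about 0°; it is about 35° in the form it leaves and about 30° in the form it reaches. Gas-phase electronic energy is meant, measured from the starting minimum, unless said otherwise. The profile peaks at a saddle point 9.7 kcal/mol above the start in electronic energy, and the thermal correction gives 10.2 kcal/mol as the free energy of activation at 298 K (Grimme's treatment of low modes). A single initial conformer underlies the barrier. The guess for the barrier in electronic energy, 14.8 kcal/mol, proved 5.1 kcal/mol too high. Only one of the two ways over the top was computed. And the two ends? The end minus the start comes to 0.2 kcal/mol in electronic energy, and the two count as level. In free energy at 298 K, end minus start is 0.1 kcal/mol.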